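The tert-butoxy member: `CC(C)(C)OC[C:4]1(F)[N:1]=[N:8]1>>CC(C)(C)OC[C:4]F.[N:1]#[N:8]`. The dimethoxymethyl member: `COC(C[C:4]1([F:6])[N:1]=[N:8]1)OC>>COC(C[C:4][F:6])OC.[N:1]#[N:8]`. The two reactions shown share their class: either one, taken from left to right as drawn, is a loss of dinitrogen from a diazirine to a carbene.

The single change between the two structures is the group on the methylene carbon attached to the ring: the tert-butoxy member carries a tert-butoxy group there, joined through its oxygen, and the dimethoxymethyl member carries a dimethoxymethyl group, joined through the carbon that bears the two methoxy groups. The left-hand side of each reaction is one molecule, a diazirine: a three-membered ring of one carbon and two nitrogen atoms, with a double bond between the nitrogens. The ring carbon, C4, bears fluorine and the methylene carbon; the nitrogens are N1 and N8. The right-hand side of each reaction is two separate molecules, the carbene and dinitrogen. In both reactions C4-N1 and C4-N8 break, and the ring is gone. C4 stands as the carbene carbon with two bonds, and N1-N8 rises to the triple bond of dinitrogen. On each side the changed group stands on the methylene carbon next to C4, and its attaching atom lies two bonds from C4.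

In the solvent model no structure is relaxed again: reactants and products stand as optimised in the gas phase; lower means further towards the negative; at 1.0 kcal/mol or less apart, two reaction energies are too close to call; the level B3LYP-D3(BJ)/def2-SVP and electronic energy are common to the four reaction energies; one definition serves both members: right-hand side less left-hand side, taken between the separate, relaxed molecules of the two sides.

The tert-butoxy member has a reaction energy of 14.0 kcal/mol in the gas phase, the dimethoxymethyl member one of 14.9 kcal/mol; neither is named as the lower, since 0.9 kcal/mol is too close to call.

In a conductor-like polarizable continuum model of toluene the tert-butoxy member shows a reaction energy of 12.8 kcal/mol, the dimethoxymethyl member one of 14.1 kcal/mol: the tert-butoxy member is lower in reaction energy by 1.3 kcal/mol.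

On paper, the dimethoxymethyl member's reaction forwards and the tert-butoxy member's backwards add up to an exchange, whose energy is the dimethoxymethyl member's reaction energy less the tert-butoxy member's.

On going from the gas phase to the conductor-like model of toluene the reaction energy of the tert-butoxy member shifts by -1.2 kcal/mol, the one of the dimethoxymethyl member by -0.8 kcal/mol; the difference between the two changes by 0.4 kcal/mol, from +0.9 kcal/mol to +1.3 kcal/mol.

The count for this class covers 75 pairs built from 57 reactions: one reaction energy shifts by 0.9 kcal/mol and a pair's difference by 0.1 kcal/mol (median sizes); in eight pairs out of ten the difference changes by 0.3 kcal/mol at most; a lower member is named in the gas phase in 55 pairs; in the conductor-like model of toluene that member stays lower in 54, gives way in none, and the call is too close in 1; this pair is one of the pairs counted for the class.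

Looking ahead to the next pair of this class, take the difference as it stands in the gas phase and use that value in the conductor-like model of toluene: eight pairs out of ten stay within 0.3 kcal/mol; the lower member stays the lower in 54 of 55 pairs that can be ranked; for a single reaction energy the median shift is 0.9 kcal/mol: at least twice a difference's 0.1 kcal/mol; what is measured is the change of medium, not the error of the continuum model.

In this pair the difference changes by 0.4 kcal/mol, outside the rule's 0.3 kcal/mol; no ranking can be given in the gas phase; in the conductor-like model of toluene the tert-butoxy member is the lower.

How often such an estimate holds was counted on some computed cases of the class; for further cases it may hold less often.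

With the geometries unchanged, a better level, ωB97M-V/def2-TZVP, gives gas-phase reaction energies of +6.9 kcal/mol for the tert-butoxy member and +8.4 kcal/mol for the dimethoxymethyl member.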